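What the forecaster had in view was the pair of drawn structures, the list of bonds that change, and the level and medium of the calculation; what it lacked was every number. The open-chain reactant `C/[C:2]([C:3](N)=[C:8]=O)=[CH:5]\N` carries a ketene unit whose central carbon is C8, joined to C3, which bears an amino group. C3 is joined to C2, which bears a methyl group, and C2 is doubly bonded to C5, which bears a second amino group and one hydrogen. The product `C[C:2]1=[C:3](N)[C:8](=O)[CH:5]1N` is a ring of four carbon atoms, in which C8 is a carbonyl carbon. To get there, C5-C8 forms, C3-C8 drops to a single bond, C3-C2 rises to a double bond and C2-C5 drops to a single bond. All of this can be read from the drawings.

From the structures the forecaster pictured an electrocyclic closure that would also behave like an attack of C5 on the ketene carbon. It reasoned that the amino group on C5 should push that attack and bring the barrier down, but the premise is mistaken, since that group makes C2, not C5, the nucleophilic end of the double bond. The forecaster argued that the amino group on C3 would work the other way, dulling C8 and stabilising the open reactant. The methyl group was thought to count for little. On balance the forecaster expected a barrier somewhat below that of an unsubstituted closure of the same kind. For the geometry the forecaster reasoned that the ketene carbon could be reached from a distance, so that the new bond should still be long at the saddle point. Following its earlier mistaken premise, it thought that the donor on C5 would encourage an approach from still further out. The forecaster judged that the closure would trade conjugation for a ring with a carbonyl group at an energy close to balance, so that the transition state should lie about midway along the path.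

The geometry comes before the energies. The optimised saddle point, where the reacting atoms make up a ring of four atoms, has C5-C8 at 2.16 Å at the transition state, and on this distance the forecast of 2.05 Å for C5-C8 was 0.11 Å too short, which counts as a hit. For scale, the closed ring has C5-C8 at 1.56 Å at the product end of the path.

Two conventions are needed for what comes next. For the electronic structure, charges are IAO charges and bond orders are Wiberg bond orders in the IAO basis, at B3LYP-D3(BJ)/def2-SVP. For the energies, barriers are counted from the minimum at the reactant end of the path; unless something else is named they are given in electronic energy, in the gas phase, at ωB97M-V/def2-TZVP//B3LYP-D3(BJ)/def2-SVP.

How high is the climb? The geometry level itself yields a barrier in electronic energy above the minimum at the reactant end of the path at B3LYP-D3(BJ)/def2-SVP in the gas phase that comes to 18.0 kcal/mol. A single point with the second functional returns a barrier in electronic energy above the minimum at the reactant end of the path at M06-2X/def2-TZVP//B3LYP-D3(BJ)/def2-SVP in the gas phase that comes to 21.9 kcal/mol. The third functional, the reference of this discussion, leads to a barrier in electronic energy above the minimum at the reactant end of the path at ωB97M-V/def2-TZVP//B3LYP-D3(BJ)/def2-SVP in the gas phase that comes to 20.7 kcal/mol. The blind forecast of 20.0 kcal/mol for the barrier in electronic energy above the minimum at the reactant end of the path at ωB97M-V/def2-TZVP//B3LYP-D3(BJ)/def2-SVP in the gas phase was 0.7 kcal/mol too low, which counts as a hit. Across the whole step the calculation finds a -9.4 kcal/mol reaction energy in electronic energy between the minima at the two ends of the path at ωB97M-V/def2-TZVP//B3LYP-D3(BJ)/def2-SVP in the gas phase. At this level the closure is further downhill than the near balance that the forecaster expected.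

There remains the question of where on the path the saddle point lies. Along the path the bonds change in one stage. The new bond shows a C5-C8 bond order of 0.38 at the transition state, and C5-C8 has made 39% of its change in bond order. The three bonds of the carbon chain stand at a C3-C8 bond order of 1.26, a C3-C2 bond order of 1.33 and a C2-C5 bond order of 1.27. Regarding the position of the saddle point, the blind forecast that the transition state would be central does not hold: the transition state is early.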